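Study note, this step as drawn: `c1ccc(F)c(c1)NC1C(=O)c2ccccc2C(C=1[C@@](OC)([NH2+:5]CCC)[O-:7])=O.[O:10]=[c:9]1cccc[nH:4]1>>[NH:5]([C@]([OH:7])(OC)C1C(=O)c2c(C(=O)C=1Nc1ccccc1F)cccc2)CCC.c1[n:4][c:9]([OH:10])ccc1`

Seeing these structures, the forecaster reasoned that O7 should be the strongest base present and that the N4-H4 bond of the pyridone should be fairly acidic. The forecaster pictured the substrate and the pyridone lying tightly together, with two short contacts between them. It reasoned that N4-H4 should be strongly polarized toward O7 in that arrangement. The forecaster concluded that little reorganization would then be needed to close the cyclic array. Zero-point loss in the two stretching modes should lower the barrier in free energy. The forecaster assumed that the tighter cyclic arrangement would add only a little. The forecaster expected H4 to be the more advanced of the two protons, since H4 should sit close to O7 in the reactants. The forecaster pictured H4 close to the centre between N4 and O7, a little nearer N4. From this reasoning the forecaster inferred a barrier and two lengths, one for N4-H4 and one for O7-H4.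

Back to the drawing itself. In the substrate N5 carries a formal positive charge and O7 a formal negative charge; in the products both atoms are neutral. O7-H4 forms and H5-O10 forms, while N5-H5 breaks and N4-H4 breaks. O10-C9 falls to a single bond. Each molecule gives up one proton and takes on one: the substrate gives H5 and takes H4, the pyridone gives H4 and takes H5. In the second product N4 bears no hydrogen and O10 bears the former H5.

The change drawn is a proton relay through 2-pyridone which converts a zwitterionic tetrahedral adduct into the neutral form.

Behind both geometries and energies stands the neural network potential OrbMol v2. For the energies, the measure is gas-phase free energy (low modes treated after Grimme, 298 K, 1 atm), from the minimum at the start of the path, unless noted; at the start of the path the molecules lie together as one complex.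

For the step as a whole, the computation yields a reaction energy that comes to 0.6 kcal/mol from the first minimum to the last, the products lying together as one complex. The climb comes out as a 2.6 kcal/mol barrier, and the blind guess of 3.0 kcal/mol for the barrier proved 0.4 kcal/mol too high. A single starting conformer stands behind the barrier.

Now the geometry, taking H5 on its own. The computed distances on the nitrogen side are N5-H5 at 1.05 Å at the reactant end of the path and N5-H5 at 1.11 Å at the saddle. On the oxygen side of H5 the optimised structures have H5-O10 measuring 1.46 Å at the saddle and H5-O10 at 1.01 Å at the end of the path.

Bond orders are of Wiberg's kind, computed with GFN2-xTB. Around H5 the transition state has an N5-H5 bond order of 0.68 at the saddle and an H5-O10 bond order of 0.21. The carbonyl bond of the pyridone there shows an O10-C9 bond order of 1.39. Around H4 the same structure has an N4-H4 bond order of 0.33 and an O7-H4 bond order of 0.54.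

Now the lengths around H4. On the N4 side the optimised structures have N4-H4 measuring 1.05 Å at the reactant end of the path and N4-H4 at 1.38 Å in the transition state. The forecast of 1.22 Å for N4-H4 proved 0.16 Å too short. The O7 side comes out with O7-H4 at 1.00 Å in the path's last minimum and O7-H4 at 1.13 Å at the saddle point, and the guess of 1.28 Å for O7-H4 lay 0.15 Å too long. The potential approximates ωB97M-V with def2-TZVPD. One shift fitted to DFT on like steps lowered the energy of the saddle point by three tenths of a kcal/mol.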